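`CCCCC[S@@H+:8][Si-:3](C)C`

In the reactant, an unbranched pentyl chain and the hydrogen H8 sit on the sulfur S8, two methyl groups sit on the silicon Si3, and a methylene group of the chain is the carbon attached to S8: `CCCCC[S@@H+:8][Si-:3](C)C>>CCCCC[S:8][SiH:3](C)C`. As drawn, from left to right, this step is a shift of a hydrogen from sulfur to silicon in the Lewis adduct of a silylene with a single thiol molecule, the second half of the insertion into the S-H bond, computed in the gas phase. The reactant, `CCCCC[SH+:8][Si-:3](C)C`, is one molecule that carries two opposite formal charges, plus on S8 and minus on Si3. The product, `CCCCC[S:8][SiH:3](C)C`, is one neutral molecule, with formal charge on neither S8 nor Si3. The S8-H8 bond breaks, and H8 is gone from sulfur on the product side. The Si3-H8 bond forms, and it is the one new bond of the drawing. As drawn, S8 has three bonds in the reactant and two in the product, while Si3 has three bonds in the reactant and four in the product. Everything here is at B3LYP-D3(BJ)/def2-SVP in the gas phase, the geometries and harmonic frequencies too; a reaction energy here is the product side's energy less the reactant side's, taken between the reactant and the product, each at its lowest located minimum; in this class one molecule becomes another. The electronic reaction energy of this step, -52.6 kcal/mol, becomes -51.7 kcal/mol with zero-point energy: the correction amounts to +0.9 kcal/mol. The correction is a change in zero-point energy, the energy that every vibration keeps even at absolute zero: as many molecules leave as entered, and what changes is how stiff the vibrations are. For the 17,607 computed steps of whatever class in which one molecule becomes another, the largest with 26 non-hydrogen atoms, the middle one of the corrections is 0.0 kcal/mol; four in five stay between -0.9 kcal/mol and +1.9 kcal/mol; so the rule by the count of molecules reads, for a step of no known class: its electronic reaction energy unchanged, with 1.9 kcal/mol as the margin. For the 141 steps counted in this class alone the correction has a median of +0.8 kcal/mol and spans +0.7 kcal/mol to +1.0 kcal/mol in four cases of five; this step lies inside that range. With the class known, add 0.8 kcal/mol to a further step's electronic reaction energy to get the one with zero-point energy, with a margin of 0.2 kcal/mol, that range's farthest reach from its median, which covers at least four in five of the counted steps; the two margins come from how far the corrections scatter; the error of the level itself is in neither. Here the rule by the count of molecules leaves -52.6 kcal/mol as it stands, and the calculation gives -51.7 kcal/mol: a gap of 0.9 kcal/mol, inside that rule's margin of 1.9 kcal/mol. By the class's median, -52.6 kcal/mol plus 0.8 kcal/mol, the estimate for this step is -51.8 kcal/mol: a gap of 0.1 kcal/mol to the computed -51.7 kcal/mol, inside the class's margin of 0.2 kcal/mol; the nearer estimate is the class's.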